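The step `N#[C:6][CH2:7]/[CH:3]=[N:1]/O>>N#[C:6][N:1](O)[CH:3]=[CH2:7]` starts from an oxime with a cyano group on its methylene carbon. Its class: steps of two public data sets, computed anew, in which bonds between the same elements form, break and change their order in the same pattern.

What sits on each reacting atom as drawn? N1 carries a hydroxyl group and a double bond to C3. C3 carries one hydrogen and a single bond to C7. C7 is the methylene carbon: it carries two hydrogens and stands between C3 and C6. C6 is the carbon of the cyano group, joined by a triple bond to a nitrogen that bears no label. Neither drawn molecule holds a ring.

Which bonds have to change? One bond forms and one breaks. N1-C6 forms, and C7-C6 breaks, so the cyano group leaves carbon and ends up on nitrogen. C7-C3 rises to a double bond. C3-N1 drops to a single bond. The bonds to hydrogen stay off the list of changes, and so do the bond from N1 to the hydroxyl oxygen and the triple bond of the cyano group.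

Which atoms take part in the saddle point? There the reacting atoms N1, C3, C7 and C6 form a ring of four atoms, with C6 bridging N1 and C7.

What is new in the product? In `[CH2:7]=[CH:3][N:1](O)[C:6]#N` the new features are the nitrogen-cyano bond and the carbon-carbon double bond. N1 now bears the hydroxyl group, the cyano group and a vinyl group, and C7 has become the methylene end of that vinyl group.

Geometries from B3LYP-D3(BJ)/def2-SVP; on them electronic energies in the gas phase, barriers from the minimum at the reactant end of the path. +0.3 kcal/mol: by so much this step's barrier moves from M06-2X/def2-TZVP, 76.1 kcal/mol, to ωB97M-V/def2-TZVP, 76.4 kcal/mol. That move has a median of -0.1 kcal/mol in its class (282 steps computed alike) and runs from -0.8 kcal/mol to +1.0 kcal/mol in eight of ten: this step lies inside that span. A small median move, -0.1 kcal/mol: what counts on a next step of this class computed alike is the allowance, 1.1 kcal/mol around the barrier at M06-2X/def2-TZVP with the median added: it held in eight of ten or more of these steps. For this step too the sum came within the allowance: 76.0 kcal/mol, 0.4 kcal/mol from its barrier at ωB97M-V/def2-TZVP; without the median added the miss is 0.3 kcal/mol; this step is one of the 282 steps counted.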